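The forecaster could see the drawn structures and the bonds that change; it could see no number of the calculation. The reaction as drawn is `C[N:9]=[N+:3]=[N-:7].CC(=O)[C:5](C)=[CH2:2]>>CC(=O)[C@@:5]1(C)[N:7]=[N:3][N:9](C)[CH2:2]1`. As drawn, from left to right, this step is a 1,3-dipolar cycloaddition of an azide to an alkene. Partner A is `C[N:9]=[N+:3]=[N-:7]`, which bears N3, N7 and N9, and partner B is `[CH2:2]=[C:5](C)C(C)=O`, which bears C2 and C5. In partner B, C5 carries a methyl group and an acetyl group, while C2 is a bare methylene end. In partner A, N9 carries a methyl group. Two bonds form, N9-C2 and N7-C5, and the product holds a ring of five atoms: C5, N7, N3, N9 and C2. C2-C5 drops to a single bond, and N9-N3 drops to a single bond. The drawing leaves open how high the barrier stands, how long the forming bonds are at the transition state and what that transition state looks like.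

From these structures the forecaster reasoned that the two groups on C5 would discourage early approach of a nitrogen to that carbon. The forecaster thought that the open methylene end would still admit N9 despite the methyl group on that nitrogen. N9-C2 should be the shorter of the two forming bonds at the transition state, and N7-C5 should be the longer. The forecaster expected the azide to have to bend out of linearity. The forecaster argued that both partners would lose conjugation energy. The forecaster reasoned that a free energy counted from an encounter complex would carry an entropic penalty. All of these costs should enter the barrier. The forecaster concluded that the transition state would be central.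

In the calculation, along the path the bonds change in one stage. At the methylene end, the optimised structure has an N9-C2 distance of 2.04 Å at the transition state, set beside an N9-C2 distance of 1.46 Å at the product end of the path. The blind forecast of 2.15 Å for N9-C2 at the transition state came out 0.11 Å too long, which counts as a hit. The bond to the carbon bearing the acetyl group comes out with an N7-C5 distance of 2.30 Å, set beside an N7-C5 distance of 1.50 Å at the product end of the path. The blind forecast of 2.40 Å for N7-C5 at the transition state came out 0.10 Å too long, which counts as a hit.

The next quantity is the bond order, and the bond orders are of Wiberg's kind, in the IAO basis, at B3LYP-D3(BJ)/def2-SVP. How far have the bonds come at the saddle point? The two new bonds stand at an N9-C2 bond order of 0.39 at the transition state and an N7-C5 bond order of 0.27. The bonds inside the partners carry an N9-N3 bond order of 1.42, a C2-C5 bond order of 1.48 and an N3-N7 bond order of 2.14. N9-C2 has covered 40% of the way to its product bond order, and N7-C5 has covered 28% of the way to its product bond order. The two forming bonds have made 34% of their change in bond order on average. The blind forecast that the transition state would be central does not hold: this is an early transition state.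

Orbital energies come next. Partner A has the HOMO of partner A at -7.0 eV at B3LYP-D3(BJ)/def2-SVP and the LUMO of partner A at -0.8 eV at B3LYP-D3(BJ)/def2-SVP. Partner B has the HOMO of partner B at -6.8 eV at B3LYP-D3(BJ)/def2-SVP and the LUMO of partner B at -1.5 eV at B3LYP-D3(BJ)/def2-SVP. The gap from the HOMO of partner A to the LUMO of partner B at B3LYP-D3(BJ)/def2-SVP, 5.5 eV, is smaller than the gap from the HOMO of partner B to the LUMO of partner A at B3LYP-D3(BJ)/def2-SVP, 6.1 eV.

The remaining questions concern energies, and unless the sentence names something else, read every energy as free energy (harmonic, 1 atm) at ωB97M-V/def2-TZVP on geometries from B3LYP-D3(BJ)/def2-SVP in the gas phase and every barrier as measured from the complex of the two partners. Distortion and interaction are the first of these quantities. The 18.9 kcal/mol of electronic energy to distort partner A, the 8.2 kcal/mol of electronic energy to distort partner B and the electronic interaction energy of -16.5 kcal/mol between them add up to the barrier of 10.6 kcal/mol in electronic energy above the separated molecules at B3LYP-D3(BJ)/def2-SVP in the gas phase. Of the two distortions, the electronic distortion energy of partner B at B3LYP-D3(BJ)/def2-SVP in the gas phase, 8.2 kcal/mol, is smaller than that of partner A, 18.9 kcal/mol. Over the whole step, the calculation arrives at a reaction energy of -20.8 kcal/mol between the minima at the two ends of the path, in free energy (harmonic, 1 atm) at ωB97M-V/def2-TZVP//B3LYP-D3(BJ)/def2-SVP in the gas phase. The climb to the saddle point comes out as a barrier of 23.2 kcal/mol above the complex of the two partners, in free energy (harmonic, 1 atm) at ωB97M-V/def2-TZVP//B3LYP-D3(BJ)/def2-SVP in the gas phase. The blind forecast of 27.5 kcal/mol for the barrier in free energy (harmonic, 1 atm) above the complex of the two partners at ωB97M-V/def2-TZVP//B3LYP-D3(BJ)/def2-SVP in the gas phase came out 4.3 kcal/mol too high.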